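The forecaster could see the drawn structures and the bonds that change, and it could see no computed number. The reaction as drawn is `c1ccc2c(c(ccc2C2CC2)Cn2c(nc3c2cccn3)SC([C@@]([NH2+:3]CCC)(OCC(F)(F)F)[O-:10])(C)C)c1.c1c[c:4](=[O:7])[nH:1]cc1>>c1(Cn2c(SC([C@]([NH:3]CCC)([OH:10])OCC(F)(F)F)(C)C)nc3ncccc23)c2c(cccc2)c(cc1)C1CC1.c1cc[c:4]([OH:7])[n:1]c1`. On the left, N3 carries a positive charge and two hydrogens, one of them H3. O10 carries a negative charge and sits on the same carbon as N3. That carbon also bears the trifluoroethoxy group and a carbon with two methyl groups and a sulfur. The pyridone has H1 on its ring nitrogen N1 and O7 on C4. On the right, N3 has lost H3, O10 carries the former H1, O7 carries the former H3, and N1 has no hydrogen. So O10-H1 and H3-O7 form, and N3-H3 and N1-H1 break.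

In kind, the step is a proton relay through 2-pyridone which converts a zwitterionic tetrahedral adduct into the neutral one.

The forecaster judged the charge separation in the substrate to be very poorly tolerated in the gas phase. It thought the trifluoroethoxy group should reduce the basicity of O10 only somewhat. It reasoned that an alkoxide next to a positive nitrogen should remain a strong base. The forecaster argued that the naked alkoxide should be the strongest driving element. It expected H1 to move first and O10 to be largely protonated at the transition state. The remaining ring should then pull H3 from N3. The forecaster expected H3 to lie closer to N3 than to O7, or about equally far from both. It pictured a reactant pair primed for transfer and a flat surface. With that driving force, the barrier should be low.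

Now to the calculation. Barriers start from the minimum on the reactant side, in gas-phase free energy (low modes after Grimme, 298 K, 1 atm); at the start of the path the molecules lie together as one complex. A neural network potential named OrbMol v2 supplied geometries and energies.

For the height of the step, the calculation arrives at a barrier that comes to 1.3 kcal/mol, and the blind forecast of 3.0 kcal/mol for the barrier ended up 1.7 kcal/mol too high. Next comes a reaction energy that comes to -2.8 kcal/mol between the path's two minima, where the products remain together as one complex. Just one starting conformer and arrangement of the partners was followed.

Now the geometry, bond by bond. The reactant picture has N3-H3 measuring 1.05 Å at the path's start and N1-H1 at 1.05 Å at the path's reactant end. In the other picture, N3-H3 at the transition state, 1.15 Å, is shorter than N1-H1, 1.34 Å. The Wiberg bond orders are those of GFN2-xTB. Of the bonds to nitrogen, the optimised structure has N3-H3 with a bond order of 0.61 in the transition structure and N1-H1 with a bond order of 0.37. On the pyridone's carbon-oxygen bond, the calculation finds O7-C4 with a bond order of 1.36.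

The forming bond at the substrate's oxygen appears as O10-H1 at 1.15 Å at the saddle. The guess of 1.10 Å for O10-H1 came out 0.05 Å too short. Beside that length stands O10-H1 with a bond order of 0.49, and the product has an O10-H1 length of 0.99 Å at the product end.

Over at the pyridone's oxygen, the calculation gives H3-O7 with a bond order of 0.27 at the saddle point, and the product has H3-O7 at 1.00 Å at the path's product end. One distance remains: H3-O7 at 1.39 Å at the saddle, and the guess of 1.40 Å for H3-O7 lay 0.01 Å too long. The potential approximates ωB97M-V with def2-TZVPD. The energy of the saddle point was lowered by three tenths of a kcal/mol, a correction fitted to DFT on similar steps.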